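`C[C:9](=O)[O:5]/[CH:4]=[CH:7]\[CH:1]=[N:2]\Cc1ccccc1>>C[C:9](=O)[N:2](Cc1ccccc1)/[CH:1]=[CH:7]\[CH:4]=[O:5]`

`C[C:9](=O)[O:5]/[CH:4]=[CH:7]\[CH:1]=[N:2]\c1ccc(C#N)cc1>>C[C:9](=O)[N:2](c1ccc(C#N)cc1)/[CH:1]=[CH:7]\[CH:4]=[O:5]`

The two reactions drawn here belong to one class: read from left to right, each is a 1,5-shift of an acyl group from oxygen to nitrogen.

Both reactions share one skeleton: a chain of five atoms, O5, C4, C7, C1 and N2, with an acetyl group on O5 whose carbonyl carbon is C9. Each reactant is an ester of acetic acid through O5, with a double bond between C4 and C7, a single bond between C7 and C1, and an imine double bond between C1 and N2. In the benzyl member and the 4-cyanophenyl member alike, the new bond N2-C9 forms and the bond O5-C9 breaks. C9 keeps its methyl group and its carbonyl oxygen. The chain changes its bonding as drawn: C1-C7 rises to a double bond, C4-O5 rises to a double bond, N2-C1 drops to a single bond and C7-C4 drops to a single bond. The one group that is changed sits on N2, an atom that gains a bond in the reaction. In the benzyl member, N2 carries a methylene linked to a phenyl ring. In the 4-cyanophenyl member, N2 is bonded directly to a benzene ring, and the cyano group stands on the ring carbon opposite the one bonded to N2. Each product is an amide: N2 bears the acetyl group, its own substituent and C1, and the chain ends in an aldehyde with O5 as its oxygen.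

The two barriers have one kind of zero: the reactant at its lowest located minimum; both kinds of energy are asked on one set of geometries, optimised at B3LYP-D3(BJ)/def2-SVP, with the harmonic frequencies from there; all barriers here come from one level, B3LYP-D3(BJ)/def2-SVP, in the gas phase; which barrier is the lower is said only for gaps over 1.0 kcal/mol; the zero-point-corrected energy is the electronic energy plus the zero-point energy of the harmonic vibrations.

The benzyl member comes to a barrier of 11.0 kcal/mol in electronic energy, the 4-cyanophenyl member to one of 14.0 kcal/mol: the benzyl member has the lower one, by 3.0 kcal/mol.

The benzyl member's barrier stands at 11.1 kcal/mol and the 4-cyanophenyl member's at 13.8 kcal/mol in the zero-point-corrected energy; the benzyl member's is the lower by 2.7 kcal/mol.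

The benzyl member's barrier moves by +0.1 kcal/mol from electronic energy to the zero-point-corrected energy, the 4-cyanophenyl member's by -0.2 kcal/mol; the gap between the two, counted as the 4-cyanophenyl member's barrier less the benzyl member's, changes from +3.0 kcal/mol to +2.7 kcal/mol, by 0.3 kcal/mol.

With 171 pairs of 150 reactions of this class counted, a single barrier moves by a median of 0.2 kcal/mol, the gap of a pair by a median of 0.1 kcal/mol, signs left aside; eight of ten gaps keep within 0.3 kcal/mol; the order that is called in electronic energy, in 104 pairs, stands in the zero-point-corrected energy in 100, is turned round in none and is too close to call in 4; the count holds this pair too.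

For a further pair of this class, the gap in electronic energy stands for the gap in the zero-point-corrected energy, give or take 0.3 kcal/mol in eight cases of ten; against a gap's 0.1 kcal/mol, a barrier's own median move is 0.2 kcal/mol: twice as much or more; these numbers are on the change of the kind of energy alone, not on how true the harmonic treatment is.

The gap of this pair moves by 0.3 kcal/mol, which lies within the 0.3 kcal/mol of eight in ten; the pair's order holds: the benzyl member has the lower barrier in electronic energy and in the zero-point-corrected energy.

How often such an estimate holds was counted on some computed cases of the class; for further cases it may hold less often.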